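How high is the barrier of this step, and how far does the number differ from one level of theory to another?

Let us begin with the drawing: `C/[C:2]([CH3:6])=[CH:1]/[C:3](C)=[N:9]/c1ccc(F)cc1>>C[C:2](=[CH2:6])/[CH:1]=[C:3](/C)[NH:9]c1ccc(F)cc1`. On the left, C2 carries two methyl groups, one of which is C6 with its hydrogen H6, and C2 is double-bonded to C1. C1 is bonded to C3, which bears a methyl group of its own and is double-bonded to N9. N9 carries a phenyl ring with fluorine in the para position. Comparing the two sides, H6-C6 breaks and H6-N9 forms. C6-C2 rises to a double bond and C1-C3 rises to a double bond, while C2-C1 drops to a single bond and C3-N9 drops to a single bond.

As drawn, from left to right, this step is a [1,5] sigmatropic shift of hydrogen from a methyl group, cis to the imine carbon and facing the lone pair of nitrogen, to the nitrogen of a 1-azadiene, giving a dienamine.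

The saddle point and the minima on both sides were optimised at B3LYP-D3(BJ)/def2-SVP, and every other level here is a single point on those geometries. That leaves three questions. How high is the barrier at each level? What reaction energy comes with it? How far does each single point stand from the geometry's own level?

One convention comes before the numbers: unless the sentence names something else, read every energy as electronic energy at B3LYP-D3(BJ)/def2-SVP in the gas phase and every barrier as measured from the reactant at its lowest located minimum.

For the barrier, the optimisation level itself yields a 24.9 kcal/mol barrier at B3LYP-D3(BJ)/def2-SVP in the gas phase, in electronic energy, above the reactant at its lowest located minimum. The first single point comes to a 25.5 kcal/mol barrier at B3LYP/def2-SVP//B3LYP-D3(BJ)/def2-SVP in the gas phase, in electronic energy, above the reactant at its lowest located minimum. The second single point, which has its own functional and its own basis set, comes to a 28.7 kcal/mol barrier at ωB97M-V/def2-TZVP//B3LYP-D3(BJ)/def2-SVP in the gas phase, in electronic energy, above the reactant at its lowest located minimum.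

Now the other end of the step, the dienamine on the right of the drawing. The optimisation level yields a reaction energy of 3.9 kcal/mol at B3LYP-D3(BJ)/def2-SVP in the gas phase, in electronic energy, between the reactant and the product, each at its lowest located minimum. The two single points come to a reaction energy of 4.3 kcal/mol at B3LYP/def2-SVP//B3LYP-D3(BJ)/def2-SVP in the gas phase, in electronic energy, between the reactant and the product, each at its lowest located minimum and a reaction energy of 5.1 kcal/mol at ωB97M-V/def2-TZVP//B3LYP-D3(BJ)/def2-SVP in the gas phase, in electronic energy, between the reactant and the product, each at its lowest located minimum.

That brings us to your second question, taken in the same order. Set against B3LYP-D3(BJ)/def2-SVP, B3LYP/def2-SVP//B3LYP-D3(BJ)/def2-SVP moves the barrier, counted from the reactant at its lowest located minimum, by 0.6 kcal/mol: the two values count as about the same; both barriers are in electronic energy in the gas phase. For the second single point, set against B3LYP-D3(BJ)/def2-SVP, ωB97M-V/def2-TZVP//B3LYP-D3(BJ)/def2-SVP raises the barrier, counted from the reactant at its lowest located minimum, by 3.8 kcal/mol; both barriers are in electronic energy in the gas phase.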